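At the reactant end of the path, before any bond has started to change, the molecule is an acyl azide, `CC(C)CC1(C(=O)N=[N+]=[N-])CC1`. The step as drawn, with the reacting atoms labelled, is `CC(C)C[C:4]1([C:9](=O)[N:8]=[N+:7]=[N-:1])CC1>>CC(C)C[C:4]1([N:8]=[C:9]=O)CC1.[N:7]#[N:1]`. As drawn, from left to right, this step is a Curtius rearrangement.

Consider the carbon skeleton of the reactant. The molecule holds a cyclopropane, a ring of three carbons. C4 is a member of that ring, and its two neighbours in it are methylene groups. C4 also bears an isobutyl group and the carbonyl carbon C9, which gives C4 four carbon neighbours and no hydrogen. C9 carries a doubly bonded oxygen and is joined on its remaining side to N8. N8 opens the azide chain: it is bonded to C9 and to N7. N7 bears the formal positive charge and N1 the formal negative charge, and N8-N7 and N7-N1 are both drawn as double bonds.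

On the product side, C4 holds the same ring and the same isobutyl group, and its fourth neighbour is N8. The atoms N8 and C9 and the oxygen on C9 make up an isocyanate group. N7 and N1 stand apart as dinitrogen, joined by a triple bond.

The changes can be read off the two sides atom by atom. C4-N8 forms. C4-C9 breaks. N8-N7 breaks. C9-N8 rises to a double bond. N7-N1, a double bond as drawn in the reactant, is a triple bond in the dinitrogen. C4 stands in two of the three forming and breaking bonds, and N8 stands in two of them: C4 exchanges C9 for N8 as a neighbour, and N8 exchanges N7 for C4. The carbon-oxygen double bond on C9 is drawn alike on both sides. The question for this step is how far these three forming and breaking bonds have come at the saddle point of the path.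

A bond's progress is the share made of its change in Wiberg bond order from end to end of the path; the energies, electronic, in the gas phase, at B3LYP-D3(BJ)/def2-SVP, count from the minimum at the reactant end of the path. 38.5 kcal/mol is the barrier, -44.9 kcal/mol the reaction energy. At the saddle point C4-N8 measures 2.16 Å (bond order 0.17), C4-C9 measures 1.57 Å (bond order 0.78) and N8-N7 measures 1.78 Å (bond order 0.50). 34%: so far, on the mean, the three forming and breaking bonds have come at the saddle point; over 165 steps of the class, computed alike, the median is 35%, and the middle eight tenths run from 33% to 36%: this step lies at the lower edge of that span, within a point of its end. Halved at the median of their reaction energies, -47.7 kcal/mol, these steps show a median of 35% at the saddle points of the more downhill half and of 35% in the other half: within a point of each other: in this class the two halves do not part; this step is of the less downhill half. Three classes, computed alike and ordered by their median reaction energies, each with that median and, behind it, the median of how far the bonds have come at its saddle points: this step's class, 165 steps: -47.7 kcal/mol, 35%; a four-electron ring opening of a 2H-oxete, 209 steps: -27.6 kcal/mol, 48%; a loss of dinitrogen from a 2,5-disubstituted tetrazole to a nitrile imine, 74 steps: +20.4 kcal/mol, 68%. Within 2 points of the median of this step's class: there lie eight of ten or more of its steps, and so much a next step of the class has to allow for. On the same geometries the more reliable ωB97M-V/def2-TZVP gives this step a barrier of 30.6 kcal/mol and a reaction energy of -52.9 kcal/mol. At ωB97M-V/def2-TZVP the median reaction energy for this step's class would be about -56 kcal/mol in place of -47.7 kcal/mol.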